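On the azide `CC[N:7]=[N+:4]=[N-:9]` an ethyl group sits on N7, and on the azide `C=CN=[N+]=[N-]` a vinyl group sits on that same nitrogen. The partner in both members is the alkyne `[CH:1]#[C:6]C1OCCO1`. Its C6 carries a ring with two oxygen atoms, and its C1 carries hydrogen.

The ethyl member, as drawn, is `CC[N:7]=[N+:4]=[N-:9].C1COC([C:6]#[CH:1])O1>>CC[n:7]1[n:4][n:9][c:6](C2OCCO2)[cH:1]1`. Two bonds form, N7-C1 and N9-C6, and a triazole ring closes. The one change in the structures therefore stands on an atom that gains a bond.

What should that change do? The forecaster reasoned that the vinyl group would be conjugated with the lone pair on N7. It reasoned that this would spread some pi density of the azide into the double bond. Stabilising the azide should on its own raise the barrier. It reasoned that the loss of conjugation at the transition state would be partial. It expected the vinyl group to narrow the frontier orbital gap with the alkyne. The forecaster expected the vinyl member to have the lower barrier, and it guessed a figure for the gap.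

Energies are given in electronic energy at ωB97M-V/def2-TZVP//B3LYP-D3(BJ)/def2-SVP in the gas phase and a barrier is counted from the complex of the two partners, unless something else is named. As to the direction of the effect, the blind forecast that the vinyl member would have the lower barrier does not hold: the barrier in electronic energy above the complex of the two partners at ωB97M-V/def2-TZVP//B3LYP-D3(BJ)/def2-SVP in the gas phase for the vinyl member, 24.2 kcal/mol, is higher than that for the ethyl member, 22.6 kcal/mol. The blind forecast of 1.5 kcal/mol for the gap by which the vinyl member would lie below the other, both barriers taken in electronic energy above the complex of the two partners at ωB97M-V/def2-TZVP//B3LYP-D3(BJ)/def2-SVP in the gas phase, came out 3.1 kcal/mol too large.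

How far apart do the two barriers stand? In the calculation, the barrier in electronic energy above the complex of the two partners at ωB97M-V/def2-TZVP//B3LYP-D3(BJ)/def2-SVP in the gas phase of the ethyl member lies 1.6 kcal/mol below that of the vinyl member.

What happens at the nitrogen that bears the group? The bond to ask about next is N7-C1. N7-C1 at the transition state of the ethyl member, 2.18 Å, is shorter than that bond at the transition state of the vinyl member, 2.23 Å.

The other new bond joins N9 to C6, at the opposite end of the azide. N9-C6 at the transition state of the ethyl member, 2.20 Å, is longer than that bond at the transition state of the vinyl member, 2.14 Å.

How evenly do the two bonds form within each member? Bond progress and charge come next, and here charges are IAO charges and bond orders are Wiberg bond orders in the IAO basis, at B3LYP-D3(BJ)/def2-SVP. N7-C1 at the transition state of the ethyl member, 2.18 Å, and N9-C6, 2.20 Å, are about the same, and at the transition state of the ethyl member, N7-C1 and N9-C6 are about equally far along. N9-C6 at the transition state of the vinyl member, 2.14 Å, is shorter than N7-C1, 2.23 Å, while at the transition state of the vinyl member, N9-C6 and N7-C1 are about equally far along. On the position along the path, the transition state is early in both members.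

What charge do the reacting atoms carry? At the nitrogen with the varied group, the charge on N7 at the transition state of the ethyl member, -0.20 e, is more negative than that at the transition state of the vinyl member, -0.17 e. At the alkyne carbon with the ring, the charge on C6 at the transition state of the vinyl member, -0.08 e, and that at the transition state of the ethyl member, -0.09 e, are about the same.

A second pair of barriers comes from the method of the geometries. The ethyl azide comes to a barrier for the ethyl member of 19.7 kcal/mol in electronic energy above the complex of the two partners at B3LYP-D3(BJ)/def2-SVP in the gas phase. The vinyl azide comes to a barrier for the vinyl member of 19.5 kcal/mol in electronic energy above the complex of the two partners at B3LYP-D3(BJ)/def2-SVP in the gas phase.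

Where does the step end? The two paths close the triazoles `CCn1cc(C2OCCO2)nn1` and `C=Cn1cc(C2OCCO2)nn1`. The reaction energy in electronic energy between the minima at the two ends of the path at ωB97M-V/def2-TZVP//B3LYP-D3(BJ)/def2-SVP in the gas phase for the ethyl member, -73.7 kcal/mol, is lower than that for the vinyl member, -69.8 kcal/mol.

And the N9-C6 distance at the transition state, how does it go with the barrier?

In this pair the lower barrier in electronic energy above the complex of the two partners at ωB97M-V/def2-TZVP//B3LYP-D3(BJ)/def2-SVP in the gas phase goes with the longer N9-C6 distance at the transition state.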